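Question: in the step `[CH:8]#[N+:5][S-:1].c1coc([C:9]2=[CH:3]CCC2)n1>>c1coc([C@@:9]23CCC[C@@H:3]2[S:1][N:5]=[CH:8]3)n1`, how far along its path does the saddle point lie, and where does that stand among the steps of its class?

Two new bonds have to be made, C8-C9 and S1-C3, and two existing bonds have to give up order: C8-N5 drops from a triple to a double bond, and C9-C3 drops to a single bond. Every other bond of the two partners stays in place. As drawn, from left to right, this step is a 1,3-dipolar cycloaddition of a nitrile sulfide to an alkene.

The nitrile sulfide `[CH:8]#[N+:5][S-:1]` is a chain of three heavy atoms: C8 carries one hydrogen and is triply bonded to N5, and N5 is bonded to S1. As drawn, N5 bears a formal positive charge and S1 a formal negative charge. C8 carries nothing beyond its hydrogen, so one end of the chain is a bare methine carbon and the other a terminal sulfur.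

The alkene `[CH:3]1=[C:9](c2ncco2)CCC1` is a cyclopentene, a ring of five carbons with three methylene groups. C9 and C3 are its two alkene carbons, and they are substituted differently. C9 bears an oxazole ring, attached through the ring carbon that stands between oxygen and nitrogen, and its remaining neighbour is a methylene group of the cyclopentene. C3 bears one hydrogen and a methylene group.

C8 joins C9, the carbon with the oxazole, and S1 joins C3, the carbon with the hydrogen. The product `[CH:8]1=[N:5][S:1][C@H:3]2CCC[C@@:9]12c1ncco1` has two five-membered rings that share one bond. In it, C9 has four carbon neighbours: C8, C3, a methylene carbon and the oxazole carbon. C3 has S1, C9, a methylene carbon and its hydrogen. C8 keeps its hydrogen and stands in a double bond to N5, which is still bonded to S1. The product is drawn neutral, with a defined configuration at C9 and at C3.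

Counted from the complex of the two partners, the energies are electronic, at B3LYP-D3(BJ)/def2-SVP in the gas phase; how far a bond has come is measured by the share made of its change in Wiberg bond order from end to end of the path. The step has a barrier of 13.1 kcal/mol and a reaction energy of -33.1 kcal/mol. At the saddle point C8-C9 measures 2.22 Å (bond order 0.27) and S1-C3 measures 2.73 Å (bond order 0.28). The 410 steps of its class, computed alike, have a median of 27% for how far the two forming bonds have come at the saddle point, and eight of ten lie between 22% and 32%; here it is 29% on the mean: this step lies inside that span. Halved at the median of their reaction energies, -33.6 kcal/mol, these steps show a median of 26% at the saddle points of the more downhill half and of 29% in the other half: in this class the bonds have come less far at the saddle points of the more downhill steps; this step is of the less downhill half. Its class beside two others computed alike, in the order of their median reaction energies; each gives that median and the median of how far the bonds have come at the saddle points: this step's class, 410 steps: -33.6 kcal/mol, 27%; a [2+2] cycloaddition of a ketene with an alkene to a cyclobutanone, 53 steps: -28.4 kcal/mol, 41%; a 1,3-shift of a silyl group from nitrogen to oxygen, 46 steps: +9.2 kcal/mol, 51%. On a next step of this step's class allow for 5 points to either side of the class's median: eight of ten or more of its steps lie within that; less far the more downhill that next step is. With the geometries unchanged, a better level, ωB97M-V/def2-TZVP, gives this step a reaction energy of -43.6 kcal/mol. At ωB97M-V/def2-TZVP the median reaction energy for this step's class would be about -44 kcal/mol in place of -33.6 kcal/mol.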